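Which bonds change in this enol ester, and how high is the barrier of the step?

Let us start from the drawing: `C[C:8](=O)[O:3]/[CH:9]=[CH:4]\[C:7](c1ccccc1F)=[O:1]>>C[C:8](=O)[O:1]/[C:7](c1ccccc1F)=[CH:4]\[CH:9]=[O:3]`.

As drawn, from left to right, this step is a 1,5-shift of an acyl group between the two oxygens of an enol ester of a 1,3-dicarbonyl compound.

Now read the reactant group by group. O3 carries the acetyl group: it is bonded to the carbonyl carbon C8, which also bears a methyl group and its own doubly bonded oxygen. That second oxygen on C8 stands on neither side of any change in this step. On its other side O3 is bonded to C9, a vinylic carbon with one hydrogen. C9 is doubly bonded to C4, which also has one hydrogen, and this double bond is drawn with O3 and C7 on the same side. C4 is bonded to C7, the ketone carbon, which holds O1 as its carbonyl oxygen and carries a phenyl ring with a fluorine ortho to C7.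

Count along the chain: O1, C7, C4, C9 and O3 are five atoms in a row, with an oxygen at each end, and C8 is attached to the O3 end.

What has to change? C8 takes a new partner: the O1-C8 bond forms and the O3-C8 bond breaks. The four bonds of the chain change their order in the same step: C7-C4 rises to a double bond, C9-O3 rises to a double bond, O1-C7 drops to a single bond and C4-C9 drops to a single bond.

What is new in the product is an enol ester at the other end of the chain: O1 bears the acetyl group, and C9 is now an aldehyde carbon, with its hydrogen and a double bond to O3. The double bond C7-C4 is drawn with O1 and C9 on the same side, and the fluorophenyl ring stays on C7.

Both barriers count from the reactant at its lowest located minimum, at B3LYP-D3(BJ)/def2-SVP in the gas phase, with geometries and harmonic frequencies of that level; in this class one molecule passes through the saddle point. Vibrations keep half a quantum each even at absolute zero: the zero-point energy; its change on the way to the saddle point goes into the barrier. This reaction's barrier: 13.6 kcal/mol in electronic energy, 13.2 kcal/mol with zero-point energy; the correction is -0.4 kcal/mol. In the 213 reactions counted for this class the median correction is -0.5 kcal/mol, four in five from -0.9 kcal/mol to -0.3 kcal/mol. Taking 0.5 kcal/mol off the electronic barrier of each of these reactions gave the one with zero-point energy to within 0.4 kcal/mol in at least four cases in five: the margin to keep. 13.6 kcal/mol less 0.5 kcal/mol leaves 13.1 kcal/mol; computed: 13.2 kcal/mol; the gap, 0.1 kcal/mol, lies inside the margin.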